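`CCC(=O)[N:7]=[S@@:8](C)[CH2:1][CH:2]=[C:3](C)C`

C3-N7 is the bond to be made and C1-S8 the bond to be broken in `CCC(=O)[N:7]=[S@@:8](C)[CH2:1][CH:2]=[C:3](C)C>>CCC(=O)[N:7]([S:8]C)[C:3](C)(C)[CH:2]=[CH2:1]`. As drawn, from left to right, this step is a [2,3] rearrangement of an allyl sulfilimine to an N-allyl sulfenamide.

What stands on the left? The reactant `CCC(=O)[N:7]=[S@@:8](C)[CH2:1][CH:2]=[C:3](C)C` is one open-chain molecule. Its sulfur atom S8 is joined to the nitrogen N7 by a drawn double bond and to the methylene carbon C1 by a single bond, and it also carries a methyl group. N7 carries a propanoyl group, which makes it an acylated nitrogen. C1 opens a chain of three reacting carbons, C1, C2 and C3, and C3 bears two methyl groups. S8 is drawn as a stereocentre.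

What stands on the right? The product `[CH2:1]=[CH:2][C:3](C)(C)[N:7]([S:8]C)C(=O)CC` is again one open-chain molecule, an amide whose nitrogen N7 holds the sulfur atom S8 by a drawn single bond. C3 is now a carbon with four non-hydrogen neighbours: N7, C2 and its two methyl groups. The product is drawn with no stereocentre.

What becomes of the carbon chain? C1 ends as a terminal methylene group, bonded to carbon alone. The double bond of the chain moves along it by one position: C3-C2 drops to a single bond, and C2-C1 rises to a double bond.

The class is one in which one molecule becomes another; a single level serves throughout, B3LYP-D3(BJ)/def2-SVP in the gas phase, for geometries and harmonic frequencies too; for both reaction energies the reactant side's energy is taken off the product side's: a difference between the reactant and the product, each at its lowest located minimum. In electronic energy the reaction energy is -17.2 kcal/mol, with zero-point energy -17.0 kcal/mol: this step's correction comes to +0.2 kcal/mol. Every vibration keeps some energy even at absolute zero, its zero-point energy, and the correction is the change of that energy; the number of molecules stays the same, so no free motion is traded for vibration: the correction comes from vibrations that have grown stiffer or softer. Over 17,607 computed steps of every class in which one molecule becomes another (up to 26 non-hydrogen atoms), the middle one of the corrections is 0.0 kcal/mol; four in five stay between -0.9 kcal/mol and +1.9 kcal/mol; where no class is known, the rule by the count of molecules adds nothing to the electronic reaction energy; keep a margin of 1.9 kcal/mol. Counting this class alone, 70 steps give a median correction of +1.1 kcal/mol, four in five between +0.6 kcal/mol and +1.3 kcal/mol; this step's own correction lies under that range. The reaction energy with zero-point energy of a further step of this class is estimated as its electronic reaction energy plus 1.1 kcal/mol, the margin being 0.5 kcal/mol (how far that range reaches from its median: at least four in five of the counted steps stay within that margin); a margin here is on the correction alone, not on the reaction energy's own accuracy. Here the rule by the count of molecules leaves -17.2 kcal/mol as it stands, and the calculation gives -17.0 kcal/mol: a gap of 0.2 kcal/mol, inside that rule's margin of 1.9 kcal/mol. With the class's median instead, -17.2 kcal/mol plus 1.1 kcal/mol makes -16.1 kcal/mol, 0.9 kcal/mol away from the computed -17.0 kcal/mol, outside the class's margin of 0.5 kcal/mol; here the rule by the count of molecules comes nearer. The def2-SVP basis is too small for the bonds of oxidised sulfur. This step's electronic reaction energy is better taken from ωB97M-V/def2-TZVP, which on the same geometries gives -11.5 kcal/mol.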